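Notes on one step, `[CH:3]#[N+:8][S-:7].N#CC[N:1]=[CH2:4]>>N#CC[N:1]1[S:7][N:8]=[CH:3][CH2:4]1`. Reading the left side: C3 carries one hydrogen and a triple bond to N8, N8 bears the formal plus charge, and S7, bonded to N8, bears the formal minus charge. In the other partner, `[CH2:4]=[N:1]CC#N`, C4 is a bare methylene end, double-bonded to N1, and N1 carries a methylene group that ends in the cyano group. So that group on N1 is the one substituent on any of the reacting atoms. Two bonds form, C3-C4 and S7-N1. C4-N1 drops to a single bond, and C3-N8, drawn triple on the left, is drawn double on the right. The product, `N#CC[N:1]1[CH2:4][CH:3]=[N:8][S:7]1`, holds a ring of five atoms: N1, S7, N8, C3 and C4. The cyano group stands unchanged on both sides.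

As drawn, from left to right, this step is a 1,3-dipolar cycloaddition of a nitrile sulfide to an imine. This way round is computed here as a rival to the other one; whether partners of these two kinds take it in an experiment is not said here.

The saddle point and the minima on both sides were optimised at B3LYP-D3(BJ)/def2-SVP, and every other level in these notes is a single point on those geometries. Open questions: how high does the saddle point stand above the two molecules, how much energy lies between the two sides, and how far do those numbers differ from level to level?

For these notes, energies are given in electronic energy at B3LYP-D3(BJ)/def2-SVP in the gas phase, unless something else is named, and a barrier is counted from the separated molecules. The calculation arrives at a barrier in electronic energy above the separated molecules at B3LYP-D3(BJ)/def2-SVP in the gas phase that comes to 7.6 kcal/mol. Between the two sides lies a reaction energy in electronic energy between the separate, relaxed molecules of the two sides at B3LYP-D3(BJ)/def2-SVP in the gas phase that comes to -31.9 kcal/mol.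

Take B3LYP/6-31G(d) as the first single point: what becomes of those two numbers there? The saddle point comes out with a barrier in electronic energy above the separated molecules at B3LYP/6-31G(d)//B3LYP-D3(BJ)/def2-SVP in the gas phase that comes to 14.5 kcal/mol. The two sides are separated by a reaction energy in electronic energy between the separate, relaxed molecules of the two sides at B3LYP/6-31G(d)//B3LYP-D3(BJ)/def2-SVP in the gas phase that comes to -25.8 kcal/mol. In electronic energy in the gas phase, the change from B3LYP-D3(BJ)/def2-SVP to B3LYP/6-31G(d)//B3LYP-D3(BJ)/def2-SVP raises the barrier, counted from the separated molecules, by 6.9 kcal/mol.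

Now PBE0-D3(BJ)/def2-SVP, whose name carries the basis set of the geometry's own level. For the saddle point I note a barrier in electronic energy above the separated molecules at PBE0-D3(BJ)/def2-SVP//B3LYP-D3(BJ)/def2-SVP in the gas phase that comes to 6.6 kcal/mol. For the two sides I note a reaction energy in electronic energy between the separate, relaxed molecules of the two sides at PBE0-D3(BJ)/def2-SVP//B3LYP-D3(BJ)/def2-SVP in the gas phase that comes to -40.3 kcal/mol. In electronic energy in the gas phase, the change from B3LYP-D3(BJ)/def2-SVP to PBE0-D3(BJ)/def2-SVP//B3LYP-D3(BJ)/def2-SVP moves the barrier, counted from the separated molecules, by 1.0 kcal/mol, which counts as about the same.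

What do the two remaining levels give, each with a basis set of its own? Taking M06-2X/6-311+G(d,p), the saddle point has a barrier in electronic energy above the separated molecules at M06-2X/6-311+G(d,p)//B3LYP-D3(BJ)/def2-SVP in the gas phase that comes to 13.2 kcal/mol. Across the step stands a reaction energy in electronic energy between the separate, relaxed molecules of the two sides at M06-2X/6-311+G(d,p)//B3LYP-D3(BJ)/def2-SVP in the gas phase that comes to -34.3 kcal/mol. In electronic energy in the gas phase, the change from B3LYP-D3(BJ)/def2-SVP to M06-2X/6-311+G(d,p)//B3LYP-D3(BJ)/def2-SVP raises the barrier, counted from the separated molecules, by 5.6 kcal/mol.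

The final single points yield a barrier in electronic energy above the separated molecules at ωB97M-V/def2-TZVP//B3LYP-D3(BJ)/def2-SVP in the gas phase that comes to 13.3 kcal/mol. For the two sides they yield a reaction energy in electronic energy between the separate, relaxed molecules of the two sides at ωB97M-V/def2-TZVP//B3LYP-D3(BJ)/def2-SVP in the gas phase that comes to -39.7 kcal/mol. In electronic energy in the gas phase, the change from B3LYP-D3(BJ)/def2-SVP to ωB97M-V/def2-TZVP//B3LYP-D3(BJ)/def2-SVP raises the barrier, counted from the separated molecules, by 5.7 kcal/mol.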